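What is drawn comes before anything computed: `CC(C)C(C)(C)[C:9]#[CH:2].C[S:3][OH:5]>>CC(C)C(C)(C)/[CH:9]=[CH:2]/[S@@:3](C)=[O:5]`. Partner A is `[CH:2]#[C:9]C(C)(C)C(C)C`, which bears C2 and C9, and partner B is `C[S:3][OH:5]`, which bears S3, O5 and H5. C2 is the terminal alkyne carbon and carries one hydrogen. C9, its neighbour across the triple bond, is attached to a quaternary carbon bearing two methyl groups and an isopropyl group. On the other side of the reaction, S3 bears a methyl group and O5, and O5 bears H5. As drawn, from left to right, this step is a syn addition of a sulfenic acid to an alkyne over five centres, giving the vinyl sulfoxide.

Read from the two sides of the arrow, C2-S3 forms, C9-H5 forms and O5-H5 breaks, while C9-C2 goes from triple to double and S3-O5 from single to double. H5 moves from O5 to C9, and S3 ends up on the terminal carbon C2. What has to be known? Do these changes belong to one event, or does an intermediate stand between the two ends? The path has a single stage. That leaves the saddle point itself open. How long are the three forming and breaking bonds there? The optimised structure has 1.43 Å for C9-H5 and 2.35 Å for C2-S3 and 1.18 Å for O5-H5 at the transition state. O5-H5 starts from O5-H5 at 0.98 Å at the reactant end of the path, and the two new bonds end at C9-H5 at 1.10 Å at the product end of the path and C2-S3 at 1.82 Å.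

Lengths alone leave progress open. The charges are IAO charges and the bond orders are of Wiberg's kind, in the IAO basis, at B3LYP-D3(BJ)/def2-SVP. How far has each bond come? C9-H5 has made 39% of its change in bond order at the transition state, C2-S3 has made 46% of its change in bond order, and O5-H5 has made 40% of its change in bond order. The transition state is central, with a synchronicity of 0.95 at the transition state. The C9-C2 link, drawn triple on the left and double on the right, has a C9-C2 bond order of 2.34 at the transition state.

Do the two bonds to H5 move as a pair? Along the path O5-H5 and C9-H5 change together. Which bonds does the motion over the saddle point stretch? The saddle point has a single imaginary frequency of 1068i cm-1, and C9-H5 makes up 54% of the stretching of the three forming and breaking bonds in the imaginary mode. O5-H5 makes up 46% of the stretching of the three forming and breaking bonds in the imaginary mode, and C2-S3 makes up 0% of the stretching of the three forming and breaking bonds in the imaginary mode.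

Which partner gives electrons? Partner B has given up 0.16 e of charge at the transition state, and partner A has taken up 0.16 e of charge at the transition state.

How high is the climb? Barriers are counted from the complex of the two partners; unless something else is named they are given in electronic energy, in the gas phase, at B3LYP-D3(BJ)/def2-TZVP//B3LYP-D3(BJ)/def2-SVP. The step has a barrier of 19.0 kcal/mol above the complex of the two partners, in electronic energy at B3LYP-D3(BJ)/def2-TZVP//B3LYP-D3(BJ)/def2-SVP in the gas phase. What does it cost to bend each partner into shape? The electronic distortion energy of partner B at B3LYP-D3(BJ)/def2-SVP in the gas phase, 21.6 kcal/mol, is larger than that of partner A, 17.8 kcal/mol, and the distorted partners meet with an electronic interaction energy of -29.5 kcal/mol between the two distorted partners at the transition state at B3LYP-D3(BJ)/def2-SVP in the gas phase. Where does the step end? The path closes with a -20.9 kcal/mol reaction energy between the minima at the two ends of the path, in electronic energy at B3LYP-D3(BJ)/def2-TZVP//B3LYP-D3(BJ)/def2-SVP in the gas phase.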